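Groups first, as drawn: `C/[N:6]=[C:5](C(F)F)/[CH:7]=[C:2](/C)[O:8][C:9](C)=O>>C[N:6](/[C:5](C(F)F)=[CH:7]\[C:2](C)=[O:8])[C:9](C)=O`. As drawn, from left to right, this step is a 1,5-shift of an acyl group from oxygen to nitrogen.

On the left, N6 carries a methyl group and is doubly bonded to C5, which makes it an imine nitrogen. C5 carries a difluoromethyl group and is singly bonded to C7. C7 bears one hydrogen and is doubly bonded to C2. C2 carries a methyl group and O8. O8 is the enol oxygen, and it carries the acetyl group through C9; C9 has its own methyl group and its own carbonyl oxygen, and both stay as they are.

So the reactant is an imine and an enol acetate in one chain: the five atoms O8, C2, C7, C5 and N6 stand in a row, with O8 and N6 at its ends and the acetyl carbon C9 attached to O8.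

At the ends of the row, N6-C9 forms and O8-C9 breaks. The bonds inside the row change as well. C5-C7 rises to a double bond, and C2-O8 rises to a double bond. N6-C5 drops to a single bond, and C7-C2 drops to a single bond. No hydrogen changes its atom, and the difluoromethyl group and both methyl groups of the row stay where they are drawn.

New in the product: N6 is an amide nitrogen bearing the acetyl group, its methyl group and C5, and O8 is the oxygen of a methyl ketone at C2. The alkene lies between C5 and C7.

Geometries from B3LYP-D3(BJ)/def2-SVP; on them electronic energies in the gas phase, barriers from the reactant at its lowest located minimum. Between B3LYP-D3(BJ)/def2-SVP and ωB97M-V/def2-TZVP this step's barrier moves by +2.0 kcal/mol: from 7.1 kcal/mol to 9.1 kcal/mol. The class's own record, 64 steps computed alike: a median move of +2.3 kcal/mol, eight of ten from +1.1 kcal/mol to +3.1 kcal/mol: this step lies inside that span. Add the class's median to a barrier at B3LYP-D3(BJ)/def2-SVP: in eight of ten or more of these steps the sum lay within 1.2 kcal/mol of the barrier at ωB97M-V/def2-TZVP; on a next step of the class allow for as much. This step's own sum, 9.4 kcal/mol, misses its barrier at ωB97M-V/def2-TZVP by 0.3 kcal/mol: within the allowance.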